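In the reactant `C/[C:7]([C:3]#N)=[N:9]/[CH:5]=[CH2:6]` the carbon C7 carries three things: a methyl group, the cyano group through its carbon C3, and a double bond to the nitrogen N9. On the other side of N9 stands a vinyl group, made of C5 and the terminal methylene carbon C6. The chain C7, N9, C5, C6 is thus a run of two double bonds joined by one single bond, with the cyano group at one end. In the product `C[C-:7]=[N+:9]=[CH:5][CH2:6][C:3]#N` the cyano carbon is found at the other end of this chain. C7-C3 breaks and C6-C3 forms. As drawn, C5-C6 drops to a single bond and C5-N9 rises to a double bond. C7 keeps its methyl group and is drawn with a negative formal charge, while N9 is drawn with a positive one and with a double bond on either side. The cyano group therefore migrates along four atoms, and a neutral molecule becomes a dipole.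

What would one expect from these structures alone? The forecaster reasoned that the cyano carbon would have to swing across the whole chain while its old bond loosens, and that the pi system of the cyano group could support a bridging arrangement only weakly. It reasoned further that the product gives up the conjugation of the chain and carries separated charges, so that the step should cost much energy and the barrier should be demanding. From the same argument the forecaster concluded that the top of the barrier should come late. The forecaster argued that the old bond must loosen while C3 is still remote from C6, so that the breaking bond would change before the forming one. It pictured a stretch in which C3 would be essentially free of C7 before the new bond sets in, so the path was expected to run in two stages through a single saddle point.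

Two conventions are needed for the walk along the path: barriers are counted from the minimum at the reactant end of the path; unless something else is named they are given in electronic energy, in the gas phase, at B3LYP-D3(BJ)/def2-SVP, and charges are IAO charges and bond orders are Wiberg bond orders in the IAO basis. The place to look at on the reactant side is the cyano carbon between its two partners: at 25% of the stretch of the path in which the bonds change the electronic energy at B3LYP-D3(BJ)/def2-SVP in the gas phase is 33.0 kcal/mol above the minimum at the reactant end of the path, with C6-C3 at 1.93 Å (bond order 0.37), C7-C3 at 1.51 Å (0.97). On the sequence of the two bonds, the blind forecast that C7-C3 would change before C6-C3 along the path does not hold: along the path C6-C3 changes before C7-C3. The forecast that the path would run in two stages does not hold: the path runs in one stage. The next thing to look for is the top of the profile, where the calculation finds a barrier of 50.7 kcal/mol in electronic energy above the minimum at the reactant end of the path at B3LYP-D3(BJ)/def2-SVP in the gas phase. A single-point energy on the same geometries yields a barrier of 55.7 kcal/mol in electronic energy above the minimum at the reactant end of the path at ωB97M-V/def2-TZVP//B3LYP-D3(BJ)/def2-SVP in the gas phase. For the height, the blind forecast of 45.0 kcal/mol for the barrier in electronic energy above the minimum at the reactant end of the path at B3LYP-D3(BJ)/def2-SVP in the gas phase came out 5.7 kcal/mol too low. Regarding the place of the saddle point on the path, the blind forecast that the transition state would be late holds: judged by how far the bond changes have come, the transition state is late. What remains is the product end of the stretch, again with the eye on C3 and its two partners: at 99% of the stretch of the path in which the bonds change the electronic energy at B3LYP-D3(BJ)/def2-SVP in the gas phase is 42.2 kcal/mol above the minimum at the reactant end of the path, with C6-C3 at 1.49 Å (bond order 1.03), C7-C3 at 2.41 Å (0.08).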